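`O=[C:2]1[CH2:6][C@:5](c2ccccc2)(c2ccc(F)cc2)[O:7]1`

C6-C5 and O7-C2 are the two bonds to break in `O=[C:2]1[CH2:6][C@:5](c2ccccc2)(c2ccc(F)cc2)[O:7]1>>O=[C:2]=[CH2:6].Fc1ccc([C:5](c2ccccc2)=[O:7])cc1`. As drawn, from left to right, this step is a [2+2] cycloreversion of a beta-lactone to a ketene and a carbonyl compound. The reactant `O=[C:2]1[CH2:6][C@:5](c2ccccc2)(c2ccc(F)cc2)[O:7]1` holds a four-membered ring of three carbons and one oxygen, with an exocyclic carbonyl group on one ring carbon and two aryl groups on another. The ring runs C2, C6, C5, O7 and back to C2. C2 is the carbonyl carbon, bonded to the exocyclic oxygen, to C6 and to the ring oxygen O7. C6 is a methylene carbon with two hydrogens. C5 carries a phenyl group and a para-fluorophenyl group besides C6 and O7; its four substituents differ, and the drawing gives it a defined configuration. The lost bonds C6-C5 and O7-C2 are opposite sides of the ring. The product side has two separate molecules. `[CH2:6]=[C:2]=O` is ketene itself, built from C2, C6 and the exocyclic oxygen: a two-carbon chain with C6 as its methylene end and C2 doubly bonded to both neighbours. `[O:7]=[C:5](c1ccccc1)c1ccc(F)cc1` is a diaryl ketone, built from C5, O7 and the two aryl groups, with O7 as its carbonyl oxygen. No bond on the product side links two atoms that were unconnected in the reactant. C6-C2 rises to a double bond, and C5-O7 rises to a double bond. C5 has three neighbours in the ketone, and the stereocentre of the reactant is gone. By reaction energy is meant the difference between the separate, relaxed molecules of the two sides; all energies are electronic energies in the gas phase; one set of geometries, optimised at B3LYP-D3(BJ)/def2-SVP, serves both levels. From B3LYP/def2-SVP to B3LYP-D3(BJ)/def2-SVP this step's reaction energy goes from 17.1 kcal/mol to 23.2 kcal/mol; that is a shift of +6.1 kcal/mol. In this class, with 167 steps counted, the median shift is +5.4 kcal/mol and eight of ten fall between +3.8 kcal/mol and +6.6 kcal/mol; this step is among those counted and lies inside that span. For a further step of this class, the class's rule gives its reaction energy at B3LYP-D3(BJ)/def2-SVP as the one at B3LYP/def2-SVP plus 5.4 kcal/mol, give or take 1.6 kcal/mol (how far the span above reaches from its median); the margin is on the shift between the two levels alone, not on how accurate either level is. On this step: 17.1 kcal/mol plus 5.4 kcal/mol gives 22.5 kcal/mol; the value computed at B3LYP-D3(BJ)/def2-SVP is 23.2 kcal/mol; the difference, 0.7 kcal/mol, is inside the margin.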